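In `C[C:11]1=[CH:7][CH:9]=[C:2](c2ccoc2)[CH2:13][CH2:1]1.Cl[C:8]#[CH:5]>>C[c:11]1[cH:7][cH:9][c:2](-c2ccoc2)[cH:13][cH:1]1.Cl[CH:8]=[CH2:5]`, the bonds to be made are H13-C5 and H1-C8, and the bonds to be broken are H13-C13 and C1-H1. The step drawn here, read from left to right, is a transfer of two hydrogens from a cyclohexadiene to an alkyne, drawn as one step.

The cyclohexadiene is a six-membered carbon ring. Its two double bonds, C11-C7 and C9-C2, are joined through the single bond C7-C9, and its remaining two ring atoms, C13 and C1, are neighbouring methylene carbons, each bearing two hydrogens. C13 is bonded to C2, and C1 is bonded to C11. C11 carries a methyl group, and C2 carries a furan ring, attached through a ring carbon one atom removed from the oxygen. The alkyne is chloroacetylene, with the triple bond C5-C8: C8 bears the chlorine and C5 bears a hydrogen. The pairing as drawn sends H13 from C13 to C5, the carbon with the hydrogen, and H1 from C1 to C8, the carbon with the chlorine.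

In the ring, C13-C1, C13-C2, C1-C11 and C7-C9 gain double-bond character, and C11-C7 and C9-C2 lose double-bond character. The new ring is a benzene ring, in which C13 and C1 each bear one hydrogen. C5-C8 drops to a double bond in chloroethene, where C8 bears the chlorine and the former H1, and C5 bears the former H13 and its original hydrogen.

Barriers from the separated molecules, in electronic energy, in the gas phase, on geometries optimised at B3LYP-D3(BJ)/def2-SVP. This step's barrier is 21.0 kcal/mol at B3LYP-D3(BJ)/def2-SVP and 24.8 kcal/mol at B3LYP-D3(BJ)/def2-TZVP: it moves by +3.8 kcal/mol. In its class the 46 steps computed alike have a median move of +3.8 kcal/mol; eight of ten of those steps lie between +3.4 kcal/mol and +4.2 kcal/mol: this step lies inside that span. For a next step of this class computed alike, add the class's median to its barrier at B3LYP-D3(BJ)/def2-SVP and allow 0.4 kcal/mol either way for the barrier at B3LYP-D3(BJ)/def2-TZVP: eight of ten or more of the counted steps lay inside. Left as they are, this step's two barriers are 3.8 kcal/mol apart; once the median is added the distance is 0.0 kcal/mol (the sum: 24.8 kcal/mol): within the allowance. This step is itself among the 46 steps counted. B3LYP-D3(BJ)/def2-TZVP puts this step's barrier too low: on the same geometries ωB97M-V/def2-TZVP gives 32.0 kcal/mol.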